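Start with the groups around the reacting atoms, in the reaction as you see it drawn: `C[N-:7][N+:4]#[C:1]C(F)(F)F.Fc1cccc(C[C:9]#[CH:3])c1>>C[n:7]1[n:4][c:1](C(F)(F)F)[c:9](Cc2cccc(F)c2)[cH:3]1`. The step drawn here, read from left to right, is a 1,3-dipolar cycloaddition of a nitrile imine to an alkyne. What sits along the nitrile imine, `C[N-:7][N+:4]#[C:1]C(F)(F)F`? C1 carries a trifluoromethyl group and is joined by a triple bond to N4, which bears the formal positive charge. N4 is bonded on its other side to N7, and N7 carries a methyl group and the formal negative charge. Now turn to the alkyne, `[CH:3]#[C:9]Cc1cccc(F)c1`. Its triple bond runs between C9 and C3. C3 is the terminal carbon and carries one hydrogen. C9 carries a methylene group, and that methylene links it to a benzene ring with a fluorine meta to the point of attachment. Which bonds have to form? Two of them: C1-C9 joins the carbon bearing the trifluoromethyl group to the inner alkyne carbon, and N7-C3 joins the methylated nitrogen to the terminal carbon. And what is new in the product, `C[n:7]1[cH:3][c:9](Cc2cccc(F)c2)[c:1](C(F)(F)F)[n:4]1`? You now have a five-membered ring of two adjacent nitrogens and three carbons. The formal charges on N4 and N7 are gone, and C1-N4 and C9-C3 are now ring bonds. In that ring, C1 with its trifluoromethyl group stands next to C9 with its fluorinated benzyl group, and C3 with its hydrogen is bonded to N7 with its methyl group.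

Electronic energies in the gas phase, barriers from the complex of the two partners; both levels on geometries from B3LYP-D3(BJ)/def2-SVP. Between M06-2X/def2-TZVP and ωB97M-V/def2-TZVP this step's barrier moves by -1.4 kcal/mol: from 14.6 kcal/mol to 13.2 kcal/mol. In its class the 121 steps computed alike have a median move of -1.3 kcal/mol; eight of ten are found in the span from -1.9 kcal/mol to -0.9 kcal/mol: this step lies inside that span. On a next step computed alike the M06-2X/def2-TZVP barrier and the class's median together estimate the barrier that ωB97M-V/def2-TZVP would give, allowance 0.6 kcal/mol: it held in eight of ten or more of these steps. Left as they are, this step's two barriers are 1.4 kcal/mol apart; the median puts the sum at 13.3 kcal/mol, a distance of 0.1 kcal/mol: within the allowance. The 121 steps counted include this step.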